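Start with what sits on the reacting atoms in `[F:6][C:7][F:8].CC(C)(OC(F)(F)F)[C:5]#[CH:4]>>CC(C)(OC(F)(F)F)[C:5]1=[CH:4][C@@:7]1([F:6])[F:8]`.

The step drawn here, read from left to right, is an addition of a singlet carbene to an alkyne (a cyclopropene forms).

In `[F:6][C:7][F:8]` the reacting carbon C7 carries two fluorine atoms, F6 and F8, and no other group. In `[CH:4]#[C:5]C(C)(C)OC(F)(F)F` the triple bond C4-C5 stands at the end of the chain. C4 is the terminal carbon and carries one hydrogen, while C5 carries a quaternary carbon. That neighbouring carbon bears two methyl groups and an oxygen, and the oxygen bears a trifluoromethyl group. The two ends of the triple bond therefore carry different substituents.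

The two bonds that form are C7-C4 and C7-C5, both running from the one carbene carbon to the two alkyne carbons. C4-C5, triple in the alkyne, is a double bond in the product. What is new there is a three-membered carbon ring made of C4, C5 and C7, in which C7 bears F6 and F8, C4 bears its hydrogen and C5 bears the quaternary carbon.

Both barriers count from the separated molecules, at B3LYP-D3(BJ)/def2-SVP in the gas phase, with geometries and harmonic frequencies of that level; in this class two molecules meet at the saddle point.

The energy that vibrations keep at absolute zero, the zero-point energy, differs between starting point and saddle point: that difference is added to the electronic barrier.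

For this step the calculation gives 5.1 kcal/mol in electronic energy and 5.7 kcal/mol with zero-point energy: its correction is +0.6 kcal/mol.

+0.8 kcal/mol is the median correction over 94 of the class's steps, and +0.6 kcal/mol to +0.9 kcal/mol holds four in five of them; the step told here lies at the lower end of that range.

Adding 0.8 kcal/mol to the electronic barrier of each of these steps gave the one with zero-point energy to within 0.2 kcal/mol in at least four cases in five: the margin to keep.

The rule's answer for this step is 5.9 kcal/mol, the calculated barrier 5.7 kcal/mol; they part by 0.2 kcal/mol: inside the margin.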